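`C1CC1[N+:1](=[CH2:2])[O-:4].Clc1cccc([C:3]#[CH:5])c1`

Student: What changes in this ring-forming reaction when the group on N1 is cyclopropyl in one case and phenyl in the other?

Tutor: Start with what stays the same. Both reactions use the partner `[CH:5]#[C:3]c1cccc(Cl)c1`, whose triple bond joins C3, the carbon bearing the chlorophenyl ring, to C5, the carbon bearing hydrogen. Both also use the same three-atom unit in the other partner: C2 is double-bonded to N1, which carries the formal positive charge, and N1 is bonded to O4, which carries the formal negative charge. That partner is `C=[N+]([O-])C1CC1` in one case and `C=[N+]([O-])c1ccccc1` in the other. Drawn with labels, the cyclopropyl reaction is `C1CC1[N+:1](=[CH2:2])[O-:4].Clc1cccc([C:3]#[CH:5])c1>>Clc1cccc([C:3]2=[CH:5][O:4][N:1](C3CC3)[CH2:2]2)c1` and the phenyl reaction is `c1ccc([N+:1](=[CH2:2])[O-:4])cc1.Clc1cccc([C:3]#[CH:5])c1>>Clc1cccc([C:3]2=[CH:5][O:4][N:1](c3ccccc3)[CH2:2]2)c1`. Two bonds form, C2-C3 and O4-C5, and a five-membered ring closes, while C2-N1 drops to a single bond and C3-C5 drops to a double bond.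

The one change is the group on N1. N1 forms no new bond, but it stands between C2 and O4, the two atoms of that partner that do. What does the change do to the barrier? And what happens to each new bond?

For the energies, the level is ωB97M-V/def2-TZVP//B3LYP-D3(BJ)/def2-SVP in the gas phase, the energies are given in electronic energy and a barrier is counted from the separated molecules, unless something else is named. Going from the phenyl member to the cyclopropyl member raises the barrier in electronic energy above the separated molecules at ωB97M-V/def2-TZVP//B3LYP-D3(BJ)/def2-SVP in the gas phase by 3.8 kcal/mol, from 10.3 kcal/mol to 14.1 kcal/mol.

Now look at the transition states, beginning with C2, the neighbour of N1 that bonds to carbon. How long is the new bond there? C2-C3 at the transition state of the cyclopropyl member, 2.21 Å, is shorter than that bond at the transition state of the phenyl member, 2.26 Å. The other neighbour of N1 is O4, and the same question applies to its bond to C5. O4-C5 at the transition state of the cyclopropyl member, 2.02 Å, is shorter than that bond at the transition state of the phenyl member, 2.06 Å.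

Lengths are one measure, and bond orders are another: the bond orders are of Wiberg's kind, in the IAO basis, at B3LYP-D3(BJ)/def2-SVP. Which new bond has come further in each member? O4-C5 and C2-C3 are about equally far along at the transition state of the phenyl member, and O4-C5 and C2-C3 are about equally far along at the transition state of the cyclopropyl member. Where on the path do these saddle points stand? The transition state is early in both members. Setting the two members side by side, the two members are about the same in the mean share of their change in bond order that the two forming bonds have made and the synchronicity, all at the transition state.

Where does the step end? Each path ends at a five-membered ring, which for the cyclopropyl case is `Clc1cccc(C2=CON(C3CC3)C2)c1`. The reaction energy in electronic energy between the separate, relaxed molecules of the two sides at ωB97M-V/def2-TZVP//B3LYP-D3(BJ)/def2-SVP in the gas phase for the phenyl member, -53.4 kcal/mol, is lower than that for the cyclopropyl member, -51.1 kcal/mol.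

Now set one further pair of barriers beside the pair you have already seen: the barrier in electronic energy above the separated molecules at B3LYP-D3(BJ)/def2-SVP in the gas phase for the cyclopropyl member, 9.7 kcal/mol, is higher than that for the phenyl member, 5.5 kcal/mol.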